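`O=[S@:4]1[CH2:5][C:7](c2ccccn2)=[CH:8][CH2:9][O:3]1`

Study notes, sultine step. Reading the reacting atoms off the drawing: C5 and C9 are both methylene carbons, C5 bonded to S4 and C9 bonded to O3. A pyridyl group, attached through the ring carbon next to its nitrogen, sits on C7, right beside C5. C8 carries one hydrogen and no substituent. S4 also bears an oxygen outside the ring, drawn with a double bond, and S4 is drawn as a stereocentre.

The step as drawn: `O=[S@:4]1[CH2:5][C:7](c2ccccn2)=[CH:8][CH2:9][O:3]1>>O=[S:4]=[O:3].c1ccc([C:7](=[CH2:5])[CH:8]=[CH2:9])nc1`.

As drawn, from left to right, this step is a retro-hetero-Diels-Alder loss of sulfur dioxide from a sultine to a diene.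

On the left stands one molecule, a six-membered ring of S4, C5, C7, C8, C9 and O3 with a C7-C8 double bond. On the right stand two: sulfur dioxide, `O=S=O`, and the open-chain diene `[CH2:9]=[CH:8][C:7](=[CH2:5])c1ccccn1`, whose carbon chain runs C5, C7, C8, C9 with the pyridyl group on the inner carbon C7.

Two bonds break: C5-S4 and C9-O3. C5-C7 rises to a double bond, C8-C9 rises to a double bond, and C7-C8 drops to a single bond. O3-S4 rises to a double bond, and sulfur dioxide has both its oxygens drawn double on S4. C5 and C9 are the terminal methylene carbons of the diene, and the stereocentre at S4 is gone on the product side.

A reaction energy is the difference between the separate, relaxed molecules of the two sides; the two levels differ in how the energy is computed, not in the structures: the geometries are those of B3LYP-D3(BJ)/def2-SVP; electronic energies in the gas phase are used throughout.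

At B3LYP/def2-SVP this step's reaction energy is 13.7 kcal/mol; at B3LYP-D3(BJ)/def2-SVP it is 19.7 kcal/mol: the reaction energy shifts by +6.0 kcal/mol.

In this class, with 326 steps counted, the median shift is +7.7 kcal/mol and eight of ten fall between +6.0 kcal/mol and +8.9 kcal/mol; among those counted, this step lies at the lower end of that span.

For a further step in this class, add 7.7 kcal/mol to the value at B3LYP/def2-SVP, and the result estimates that step's reaction energy at B3LYP-D3(BJ)/def2-SVP, with a margin of 1.7 kcal/mol, as far as that span reaches from the median; the margin is on the shift between the two levels alone, not on how accurate either level is.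

Applied to this step, the rule turns 13.7 kcal/mol into 21.4 kcal/mol (plus 7.7 kcal/mol); the calculation at B3LYP-D3(BJ)/def2-SVP has 19.7 kcal/mol; the two values lie 1.7 kcal/mol apart, inside the margin. A basis as small as def2-SVP describes oxidised sulfur poorly. On the same geometries the more reliable ωB97M-V/def2-TZVP gives this step a reaction energy of +12.5 kcal/mol.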